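On the reacting atoms of `C[C:8](=[O:7])[C:2](C1CCCC1)=[C:4]=[O:6].C[C:9]#[CH:3]>>C[c:8]1[o:7][cH:3][c:9](C)[c:4](=[O:6])[c:2]1C1CCCC1` the groups can be read directly: C2 of the ketene bears a cyclopentyl group and an acetyl group, and the carbonyl carbon of that acetyl group is C8, which carries a methyl group and O7.

The step drawn here, read from left to right, is a [4+2] cycloaddition of an alpha-oxoketene with an alkyne to a 4H-pyran-4-one.

What is each molecule? The oxoketene `C[C:8](=[O:7])[C:2](=[C:4]=[O:6])C1CCCC1` holds a cumulated chain in which C2 is double-bonded to C4 and C4 is double-bonded to O6. Its ketone carbon C8 is double-bonded to O7 and singly bonded to C2. The alkyne `[CH:3]#[C:9]C` is terminal: its triple bond joins C3, which bears a hydrogen, to C9, which bears a methyl group.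

Which atoms does each partner offer? Along the oxoketene, O7, C8, C2 and C4 make a chain of four atoms with O7 and C4 as its ends. The alkyne offers the two atoms C3 and C9.

Which bonds are new? Two bonds form. O7-C3 joins the oxygen end of the chain to the alkyne carbon bearing the hydrogen, and C4-C9 joins the ketene carbon to the alkyne carbon bearing the methyl group.

What becomes of the bonds already drawn? O7-C8 drops to a single bond, and C2-C4 drops to a single bond. C8-C2 rises to a double bond. C3-C9, a triple bond in the alkyne, is drawn as a double bond in the product.

What is new in the product? `C[c:8]1[o:7][cH:3][c:9](C)[c:4](=[O:6])[c:2]1C1CCCC1` has one new ring of six atoms, with O7 as its ring oxygen and C4 as a ring carbonyl carbon bearing O6.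

Gas phase, electronic energies, barriers from the separated molecules; the geometries come from B3LYP-D3(BJ)/def2-SVP. Between M06-2X/def2-TZVP and ωB97M-V/def2-TZVP this step's barrier moves by -1.9 kcal/mol: from 28.8 kcal/mol to 26.9 kcal/mol. Eight of ten of the 47 steps of its class computed alike show a move between -1.6 kcal/mol and -0.2 kcal/mol, with a median of -0.8 kcal/mol: this step lies under the lower end of that span. What to allow for on a next step of this class computed alike: 0.8 kcal/mol around the barrier at M06-2X/def2-TZVP with the class's median added, as in eight of ten or more of these steps. On this step itself 28.8 kcal/mol with the median added gives 28.0 kcal/mol, 1.1 kcal/mol from the 26.9 kcal/mol at ωB97M-V/def2-TZVP: outside that allowance.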